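Start with what sits on the reacting atoms. The diene `[CH2:8]=[CH:4][C:6](=[CH2:7])F` has methylene ends at C7 and C8; C6, next to C7, carries the fluorine, and C4 carries only hydrogen. In the quinone `O=C1[CH:9]=[CH:2]C(=O)C(Br)=C1`, C2 and C9 form the double bond with hydrogens only, each next to a carbonyl carbon; the bromine is on the other ring double bond. C8-C9 forms and C7-C2 forms, so a new six-membered ring is fused to the quinone ring in `O=C1C=C(Br)C(=O)[C@@H:2]2[CH2:7][C:6](F)=[CH:4][CH2:8][C@H:9]12`. C4-C6 rises to a double bond, while C4-C8, C6-C7 and C2-C9 drop to single bonds. The path treated is the exo one.

The forecaster reasoned that the two carbonyl groups pull electron density out of the attacked double bond and that the bromine adds some further pull. It thought the fluorine would leave the diene about as reactive as a plain one. The forecaster judged that the exo shape should add something to the barrier. For the reaction energy, it reasoned that trading two pi bonds for two sigma bonds should release energy, while it thought that the lost conjugation of one enone would take something back.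

Convention for these notes: the level is ωB97M-V/def2-TZVP//B3LYP-D3(BJ)/def2-SVP in the gas phase and the energies are given in electronic energy, unless something else is named; a barrier is counted from the separated molecules. The saddle point stands as a 17.1 kcal/mol barrier in electronic energy above the separated molecules at ωB97M-V/def2-TZVP//B3LYP-D3(BJ)/def2-SVP in the gas phase. On the climb, the blind forecast of 18.5 kcal/mol for the barrier in electronic energy above the separated molecules at ωB97M-V/def2-TZVP//B3LYP-D3(BJ)/def2-SVP in the gas phase came out 1.4 kcal/mol too high, which counts as a hit. The blind forecast of -32.0 kcal/mol for the reaction energy in electronic energy between the separate, relaxed molecules of the two sides at ωB97M-V/def2-TZVP//B3LYP-D3(BJ)/def2-SVP in the gas phase came out 12.9 kcal/mol too high.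

Now the same saddle point in other kinds of energy. For the vibrational ground level, going from electronic energy to electronic energy with zero-point energy at B3LYP-D3(BJ)/def2-SVP in the gas phase raises the barrier, counted from the separated molecules, by 1.4 kcal/mol. Next, going from electronic energy to enthalpy at B3LYP-D3(BJ)/def2-SVP in the gas phase moves the barrier, counted from the separated molecules, by 0.8 kcal/mol, which counts as about the same. With the harmonic treatment the calculation has a 31.8 kcal/mol barrier in free energy (harmonic, 1 atm) above the separated molecules at ωB97M-V/def2-TZVP//B3LYP-D3(BJ)/def2-SVP in the gas phase. Changing how the low modes are handled leads to a 32.5 kcal/mol barrier in free energy (low modes after Grimme, 1 atm) above the separated molecules at ωB97M-V/def2-TZVP//B3LYP-D3(BJ)/def2-SVP in the gas phase. The standard state of a free energy for dissolved species is a fixed reference concentration of one mole per litre for each species, replacing the reference pressure used for a gas. With that standard state and the same handling of low modes, I note a 30.6 kcal/mol barrier in free energy (low modes after Grimme, 1 M) above the separated molecules at ωB97M-V/def2-TZVP//B3LYP-D3(BJ)/def2-SVP in the gas phase.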